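Notes to self, reading the drawing first. The nitrone is `CC(C)(C)/[CH:6]=[N+:5](/C)[O-:2]`: C6 carries a tert-butyl group and one hydrogen, N5 carries a methyl group and the formal positive charge, and O2 carries the formal negative charge. The alkyne is `C[C:4]#[C:9]Br`: C4 carries a methyl group and C9 carries the bromine. Both ends of the triple bond are substituted, so each of the outer atoms of the nitrone, C6 and O2, can meet either alkyne carbon.

That makes a fork with two ways of pairing the ends. The bromo-bearing carbon at carbon path is drawn as `CC(C)(C)/[CH:6]=[N+:5](/C)[O-:2].C[C:4]#[C:9]Br>>CC(C)(C)[C@H:6]1[N:5](C)[O:2][C:4](C)=[C:9]1Br`. Here C6-C9 forms and O2-C4 forms, and the bromine ends up on the ring carbon bonded to C6, right next to the carbon with the tert-butyl group. The bromo-bearing carbon at oxygen path is drawn as `CC(C)(C)/[CH:6]=[N+:5](/C)[O-:2].C[C:4]#[C:9]Br>>CC(C)(C)[C@H:6]1[N:5](C)[O:2][C:9](Br)=[C:4]1C`. Here C6-C4 forms and O2-C9 forms, and the bromine ends up on the ring carbon bonded to O2, while the methyl group of the alkyne stands next to C6. Each product is a five-membered ring of O2, N5, C6 and the two alkyne carbons. In both, C6-N5 drops to a single bond and the old triple bond stays on as a ring double bond.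

The forecaster reasoned that C6 against C9 would force the tert-butyl group and the bromine into close quarters. The forecaster thought that C6 against C4 would meet only a small methyl group. It reasoned that the bromine would shift the accepting orbital density of the alkyne toward C4. It mistakenly inferred that C9 should then suit the nitrone oxygen, and C6 should prefer C4, though in a nitrone the oxygen is the nucleophilic end and so the match for the more accepting carbon. The forecaster also thought that the ring oxygen lone pair would stabilise the carbon-bromine bond of the developing product. The forecaster judged that the opposing path would stay in the running, since a small alkyne with an electron-donating methyl group should keep the preference within limits. The forecaster expected that the bromo-bearing carbon at oxygen path would have the lower barrier, and it guessed a definite gap to the other path.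

Unless something else is named, barriers are counted from the separated molecules and given in electronic energy, in the gas phase, at ωB97M-V/def2-TZVP//B3LYP-D3(BJ)/def2-SVP. For the two barriers, the blind forecast that the bromo-bearing carbon at oxygen path would have the lower barrier does not hold: the barrier in electronic energy above the separated molecules at ωB97M-V/def2-TZVP//B3LYP-D3(BJ)/def2-SVP in the gas phase on the bromo-bearing carbon at carbon path, 15.4 kcal/mol, is lower than that on the bromo-bearing carbon at oxygen path, 18.5 kcal/mol. The blind forecast of 2.0 kcal/mol for the gap by which the bromo-bearing carbon at oxygen path would lie below the other, both barriers taken in electronic energy above the separated molecules at ωB97M-V/def2-TZVP//B3LYP-D3(BJ)/def2-SVP in the gas phase, came out 5.1 kcal/mol too large.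

Next, the geometry of the two saddle points, one path at a time. By bond order is meant the Wiberg bond order in the IAO basis, at B3LYP-D3(BJ)/def2-SVP. Take the pairing of C6 with C9 and O2 with C4: the optimised structure has lengths of 2.24 Å for C6-C9 and 2.22 Å for O2-C4 at the transition state of the bromo-bearing carbon at carbon path. On those two bonds, the two forming bonds have made 28% of their change in bond order on average, with a synchronicity of 0.88 at the transition state of the bromo-bearing carbon at carbon path for the pair.

Now the pairing of C6 with C4 and O2 with C9: the computed structure shows lengths of 2.29 Å for C6-C4 and 2.15 Å for O2-C9 at the transition state of the bromo-bearing carbon at oxygen path. For this pair of bonds, the two forming bonds have made 28% of their change in bond order on average, with a synchronicity of 0.95 at the transition state of the bromo-bearing carbon at oxygen path to go beside it.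

Setting the two paths side by side, the bromo-bearing carbon at carbon path is favoured over the bromo-bearing carbon at oxygen path, of the paths computed, and the barrier in electronic energy above the separated molecules at ωB97M-V/def2-TZVP//B3LYP-D3(BJ)/def2-SVP in the gas phase of the bromo-bearing carbon at carbon path lies 3.1 kcal/mol below that of the bromo-bearing carbon at oxygen path.

What sets the two saddle points apart? Position along the path comes up first: the transition state is early in both paths. On the progress of the forming bonds, the mean share of their change in bond order that the two forming bonds have made at the transition state of the bromo-bearing carbon at oxygen path, 28%, and that at the transition state of the bromo-bearing carbon at carbon path, 28%, are about the same. The balance within each pair of forming bonds is the next question, and there the synchronicity at the transition state of the bromo-bearing carbon at carbon path, 0.88, is smaller than that at the transition state of the bromo-bearing carbon at oxygen path, 0.95. Moving on to the product side, the reaction energy in electronic energy between the separate, relaxed molecules of the two sides at ωB97M-V/def2-TZVP//B3LYP-D3(BJ)/def2-SVP in the gas phase on the bromo-bearing carbon at oxygen path, -53.5 kcal/mol, is higher than that on the bromo-bearing carbon at carbon path, -57.1 kcal/mol. One more pair of barriers to keep beside these: the barrier in electronic energy above the separated molecules at B3LYP-D3(BJ)/def2-SVP in the gas phase on the bromo-bearing carbon at carbon path, 10.3 kcal/mol, is lower than that on the bromo-bearing carbon at oxygen path, 14.1 kcal/mol.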